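The groups at the reacting atoms can be read straight off the drawing: `C[S@+:8]([CH2:5][CH:6]=[CH2:9])[CH-:7]c1cccc(F)c1>>C[S:8][C@@H:7](c1cccc(F)c1)[CH2:9][CH:6]=[CH2:5]`. The step drawn here, read from left to right, is a [2,3]-sigmatropic rearrangement of an allylic sulfonium or ammonium ylide. On the left stands the ylide, with its two formal charges on the neighbouring atoms S8 and C7. S8 carries the positive charge and is drawn with a defined configuration; its three carbon partners are a methyl group, the allyl methylene C5 and C7. C7 carries the negative charge, one hydrogen and a phenyl ring with a fluorine meta to C7. In the allyl chain, C5 is joined to C6 by a single bond, and C6 is joined to the terminal methylene C9 by a double bond. On the right stands a neutral thioether. S8 has two carbon partners, the methyl group and C7. C7 is a drawn stereocentre with four different groups: hydrogen, S8, the fluorinated ring and C9. C9 is joined to C6, and C6 to the terminal methylene C5. The new bond is C9-C7, and C5-S8 is lost. C6-C5 rises to a double bond, and C9-C6 drops to a single bond. The comparison is of electronic energies in the gas phase; one set of geometries, optimised at B3LYP-D3(BJ)/def2-SVP, serves both levels; a reaction energy is the difference between the reactant and the product, each at its lowest located minimum. For this step the calculation gives a reaction energy of -47.7 kcal/mol at B3LYP-D3(BJ)/def2-SVP and of -43.3 kcal/mol at B3LYP-D3(BJ)/def2-TZVP; that is a shift of +4.4 kcal/mol. Within the class, over 43 counted steps, the shift has its median at +5.6 kcal/mol; +1.6 kcal/mol to +6.2 kcal/mol holds eight of ten; this step is among those counted and lies inside that span. Given a further step of the class, add 5.6 kcal/mol to its reaction energy at B3LYP-D3(BJ)/def2-SVP to estimate the one at B3LYP-D3(BJ)/def2-TZVP, give or take 4.0 kcal/mol (how far that span reaches from its median); the margin tells how well the one level can stand in for the other in this class, not how accurate either is. This step by the rule: -47.7 kcal/mol plus 5.6 kcal/mol comes to -42.1 kcal/mol, against -43.3 kcal/mol at B3LYP-D3(BJ)/def2-TZVP, a gap of 1.2 kcal/mol, inside the margin.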